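The bonds to be made and broken can be read off `c1ccc([NH2+:3][BH3-:1])cc1.C1CC1[N:5]=[CH2:2]>>c1ccc([NH:3][BH2:1])cc1.C1CC1[NH:5][CH3:2]`: H3-N5 and H1-C2 form, while H3-N3 and B1-H1 break. As drawn, from left to right, this step is a transfer of two hydrogens from an amine borane to an imine. The amine borane `[BH3-:1][NH2+:3]c1ccccc1` joins nitrogen N3 to boron B1. N3 bears a phenyl ring, H3 and one further hydrogen, and it carries the formal positive charge. B1 bears H1 and two further hydrogens, and it carries the formal negative charge. The imine `[CH2:2]=[N:5]C1CC1` is uncharged and has a double bond between C2 and N5. C2 is a methylene end with two hydrogens, and N5 bears a cyclopropyl group, a three-membered carbon ring, and no hydrogen. In the product `[CH3:2][NH:5]C1CC1`, C2-N5 drops to a single bond, C2 is a methyl carbon with the former H1 as its third hydrogen, and N5 bears the former H3. In the product `[BH2:1][NH:3]c1ccccc1`, N3 bears a single hydrogen, B1 bears two hydrogens and has three neighbours, and neither atom carries a formal charge. Harmonic frequencies, geometries and energies all come from B3LYP-D3(BJ)/def2-SVP, gas phase; both barriers are heights above the separated molecules; throughout this class two molecules meet at the saddle point. A barrier with zero-point energy is the electronic barrier plus the change in the energy that vibrations retain at absolute zero. This step shows 3.9 kcal/mol as electronic barrier and 2.0 kcal/mol with zero-point energy, hence a correction of -1.9 kcal/mol. 113 steps counted for the class: a median correction of -1.4 kcal/mol, four in five between -1.9 kcal/mol and -0.8 kcal/mol; this step's correction lies at the lower end of that range. Taking 1.4 kcal/mol off the electronic barrier of each of these steps gave the one with zero-point energy to within 0.6 kcal/mol in at least four cases in five: the margin to keep. Applied here the rule yields 2.5 kcal/mol, the calculation 2.0 kcal/mol; that leaves 0.5 kcal/mol, which is inside the margin. On the same geometries the more reliable ωB97M-V/def2-TZVP gives this step an electronic barrier of 12.0 kcal/mol.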